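`CS[c:6]1o[cH:7][cH:5][cH:4]1.c1csc([CH:9]=[O:3])c1`

Student: If a paper quotes one barrier for this cycloaddition, how high is that barrier at other levels of theory?

Tutor: Start with the ring of atoms in which the bonds change. At the saddle point the reacting atoms form a ring of six: C6, C4, C5 and C7 of the furan `CS[c:6]1o[cH:7][cH:5][cH:4]1`, and C9 and O3 of the aldehyde `c1csc([CH:9]=[O:3])c1`. The approach is endo. C6 carries the methylthio group, and C9 carries the thiophene ring.

Read the product `CS[C@:6]12O[C@H:7]([CH:5]=[CH:4]1)[C@H:9](c1cccs1)[O:3]2` against the two reactants. Two bonds form. C7-C9 forms, a carbon-carbon link. C6-O3 forms, a carbon-oxygen link. Inside the furan, C5-C4 rises to a double bond. C7-C5 drops to a single bond. C4-C6 drops to a single bond. In the aldehyde, C9-O3 drops to a single bond. The furan oxygen stays joined to C6 and C7 and becomes a bridge in the bicyclic product. C6 ends up holding two oxygen atoms and the sulfur.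

Now to your question. The saddle point and the minima on both sides were optimised at B3LYP-D3(BJ)/def2-SVP, and each other level is a single point on those structures. Which number does each level attach to the same climb? How does the reaction energy come out at each? And by how much does each barrier stand off from that of the geometry's own level?

A convention comes before any energy: energies are given in electronic energy at B3LYP-D3(BJ)/def2-SVP in the gas phase, unless something else is named, and a barrier is counted from the separated molecules.

For the climb, on the geometries optimised at B3LYP-D3(BJ)/def2-SVP, the saddle point's and those of the minima on both sides, the barrier in electronic energy above the separated molecules in the gas phase comes to 21.6 kcal/mol at B3LYP-D3(BJ)/def2-SVP, 21.5 kcal/mol at B3LYP-D3(BJ)/6-31G(d), 22.6 kcal/mol at M06-2X/6-311+G(d,p), 17.3 kcal/mol at PBE0-D3(BJ)/def2-SVP, 21.0 kcal/mol at PBE0-D3(BJ)/def2-TZVP and 26.6 kcal/mol at ωB97X-D/def2-TZVP.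

The reaction energies belong in a paragraph of their own. At the geometry's own level the calculation finds a reaction energy of 9.9 kcal/mol in electronic energy between the separate, relaxed molecules of the two sides at B3LYP-D3(BJ)/def2-SVP in the gas phase. The other basis set with this functional yields a reaction energy of 8.9 kcal/mol in electronic energy between the separate, relaxed molecules of the two sides at B3LYP-D3(BJ)/6-31G(d)//B3LYP-D3(BJ)/def2-SVP in the gas phase. Next stands a reaction energy of 5.1 kcal/mol in electronic energy between the separate, relaxed molecules of the two sides at M06-2X/6-311+G(d,p)//B3LYP-D3(BJ)/def2-SVP in the gas phase. Then come a reaction energy of 1.9 kcal/mol in electronic energy between the separate, relaxed molecules of the two sides at PBE0-D3(BJ)/def2-SVP//B3LYP-D3(BJ)/def2-SVP in the gas phase and a reaction energy of 5.9 kcal/mol in electronic energy between the separate, relaxed molecules of the two sides at PBE0-D3(BJ)/def2-TZVP//B3LYP-D3(BJ)/def2-SVP in the gas phase. The list closes with a reaction energy of 10.3 kcal/mol in electronic energy between the separate, relaxed molecules of the two sides at ωB97X-D/def2-TZVP//B3LYP-D3(BJ)/def2-SVP in the gas phase.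

That leaves the shifts of the barrier against the geometry's own level, in the same order of levels. In electronic energy in the gas phase, the change from B3LYP-D3(BJ)/def2-SVP to B3LYP-D3(BJ)/6-31G(d)//B3LYP-D3(BJ)/def2-SVP moves the barrier, counted from the separated molecules, by 0.1 kcal/mol, which counts as about the same. In electronic energy in the gas phase, the change from B3LYP-D3(BJ)/def2-SVP to PBE0-D3(BJ)/def2-SVP//B3LYP-D3(BJ)/def2-SVP lowers the barrier, counted from the separated molecules, by 4.3 kcal/mol. In electronic energy in the gas phase, the change from B3LYP-D3(BJ)/def2-SVP to PBE0-D3(BJ)/def2-TZVP//B3LYP-D3(BJ)/def2-SVP moves the barrier, counted from the separated molecules, by 0.6 kcal/mol, which counts as about the same. In electronic energy in the gas phase, the change from B3LYP-D3(BJ)/def2-SVP to ωB97X-D/def2-TZVP//B3LYP-D3(BJ)/def2-SVP raises the barrier, counted from the separated molecules, by 5.0 kcal/mol.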